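The forecaster thought of a four-centre group transfer on seeing `C/[N:2]=[CH:7]/C.C=[N:6][CH2:5]C>>C=[N:6][C@@H:7](C)[N:2](C)[CH2:5]C`. Partner A is `C/[CH:7]=[N:2]/C`, which bears N2 and C7, and partner B is `C=[N:6][CH2:5]C`, which bears C5 and N6. The drawing fixes the changes: C5-N6 breaks, C5-N2 forms, N6-C7 forms and C7-N2 drops to a single bond. The four atoms C5, N6, C7 and N2 are the ones that take part.

How hard should this be? The forecaster reasoned that the difficult part would be the shift of C5 from one nitrogen to the other. The forecaster argued that a saturated carbon would prefer a linear, backside displacement. It reasoned that a four-membered ring could not provide this. The forecaster pictured C5 shared between the two nitrogens, with both partial bonds long and stretched. It expected the geometry around C5 to be badly distorted. The forecaster judged that the imine nitrogen N6 would be only a modest nucleophile. It reasoned that the methyl-substituted imine carbon C7 would be only a modest electrophile. It expected charge transfer to do too little to rescue the four-membered ring. The forecaster inferred its figure for the barrier from these points.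

What should the transition state look like? The forecaster assumed that trading the pi bond of partner A and one single bond for two single bonds would be mildly favourable. It reasoned that the transition state would then be pushed strongly toward neither side. The forecaster expected the bond forming to N2 and the bond breaking from N6 to be roughly symmetric about C5. It concluded that the transition state would be central.

How high is the climb in the calculation? Unless something else is named, an energy here is an electronic energy at ωB97M-V/def2-TZVP on geometries from B3LYP-D3(BJ)/def2-SVP in the gas phase, and a barrier is counted from the separated molecules. Bringing the partners into shape is the opening cost. The calculation needs 47.5 kcal/mol of electronic energy to distort partner A into its transition-state shape at B3LYP-D3(BJ)/def2-SVP in the gas phase. Partner B asks for 65.8 kcal/mol of electronic energy to distort partner B into its transition-state shape at B3LYP-D3(BJ)/def2-SVP in the gas phase. Against these stands an electronic interaction energy of -45.9 kcal/mol between the two distorted partners at the transition state at B3LYP-D3(BJ)/def2-SVP in the gas phase. The 47.5 kcal/mol of electronic energy to distort partner A, the 65.8 kcal/mol of electronic energy to distort partner B and the electronic interaction energy of -45.9 kcal/mol between them add up to the barrier of 67.4 kcal/mol in electronic energy above the separated molecules at B3LYP-D3(BJ)/def2-SVP in the gas phase. The climb itself comes out as a 75.5 kcal/mol barrier in electronic energy above the separated molecules at ωB97M-V/def2-TZVP//B3LYP-D3(BJ)/def2-SVP in the gas phase. The blind forecast of 55.0 kcal/mol for the barrier in electronic energy above the separated molecules at ωB97M-V/def2-TZVP//B3LYP-D3(BJ)/def2-SVP in the gas phase came out 20.5 kcal/mol too low.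

Does the path pause anywhere on the way? The path has a single stage.

Where does C5 stand at the saddle point? The new bond to N2 settles in the product with a C5-N2 distance of 1.46 Å at the product end of the path, and the optimised saddle point has a C5-N2 distance of 2.30 Å at the transition state. The forecast of 2.15 Å for C5-N2 came out 0.15 Å too short, which counts as a hit. The old bond to N6 starts with a C5-N6 distance of 1.45 Å at the reactant end of the path and reaches a C5-N6 distance of 2.01 Å at the transition state. The forecast of 2.10 Å for C5-N6 came out 0.09 Å too long, which counts as a hit.

Where does the charge sit at the saddle point? Bond orders are Wiberg bond orders in the IAO basis and charges are IAO charges, at B3LYP-D3(BJ)/def2-SVP. N2 carries -0.27 e on N2 at the reactant end of the path and then -0.43 e on N2 at the transition state. The other nitrogen, N6, carries -0.25 e on N6 at the reactant end of the path and then -0.13 e on N6 at the transition state. On the carbon side, C7 holds 0.05 e on C7 at the reactant end of the path and then 0.11 e on C7 at the transition state. C5 holds -0.13 e on C5 at the reactant end of the path and then -0.12 e on C5 at the transition state.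

How far has each bond come? The saddle point has a bond order of 0.92 for N6-C7, a bond order of 0.37 for C5-N2 and a bond order of 0.46 for C5-N6. The old double bond of partner A stands at a bond order of 1.08 for C7-N2. N6-C7 stands at 93% of its change in bond order. C5-N2 stands at 37% of its change in bond order. C5-N6 stands at 55% of its change in bond order. On average the three forming and breaking bonds stand at 62% of their change in bond order. The calculation also assigns a synchronicity of 0.75 at the transition state. The blind forecast that the transition state would be central does not hold: this is a late transition state.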